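Let us start with what is on the board. The first molecule is `FC(F)[C:4]#[N+:1][S-:2]`: a chain of three atoms, C4, N1 and S2, with a formal positive charge on N1 and a formal negative charge on the terminal S2. C4 carries the difluoromethyl group. The second molecule is `C[C:7](C)=[CH:9]c1ncco1`. Its double bond joins C7 and C9. C7 carries two methyl groups, and C9 carries one hydrogen and the oxazole ring.

Each end of the chain must find an end of the double bond, and we can pair them in two ways. In the methyl-bearing carbon at carbon path, `FC(F)[C:4]#[N+:1][S-:2].C[C:7](C)=[CH:9]c1ncco1>>C[C:7]1(C)[C:4](C(F)F)=[N:1][S:2][C@@H:9]1c1ncco1`, C4-C7 and S2-C9 form. In the methyl-bearing carbon at sulfur path, `FC(F)[C:4]#[N+:1][S-:2].C[C:7](C)=[CH:9]c1ncco1>>C[C:7]1(C)[S:2][N:1]=[C:4](C(F)F)[C@H:9]1c1ncco1`, C4-C9 and S2-C7 form. Either way C7-C9 drops to a single bond, and C4-N1 is drawn triple on one side and double on the other. Each product, `CC1(C)C(C(F)F)=NS[C@@H]1c1ncco1` and `CC1(C)SN=C(C(F)F)[C@H]1c1ncco1`, holds a five-membered ring.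

What would one expect from these structures alone? The forecaster reasoned that C4 would be the electrophilic end of the chain and that its bond to the alkene would form ahead of the sulfur bond. It thought that the larger orbital coefficient on C7 would favour C4-C7. It argued that the two methyl groups would stand in the way of that forming bond. The forecaster reasoned that a leading C4-C9 bond would leave positive character on C7, where two methyl groups should carry it better than the oxazole ring would at C9. The forecaster judged that sulfur would tolerate the two methyl groups on C7 at small cost. The forecaster expected that the methyl-bearing carbon at sulfur path would have the lower barrier, and it guessed a definite size for the gap.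

What follows is electronic energy at ωB97M-V/def2-TZVP on geometries from B3LYP-D3(BJ)/def2-SVP in the gas phase wherever nothing else is named, with each barrier counted from the separated molecules. The blind forecast that the methyl-bearing carbon at sulfur path would have the lower barrier holds: the barrier in electronic energy above the separated molecules at ωB97M-V/def2-TZVP//B3LYP-D3(BJ)/def2-SVP in the gas phase on the methyl-bearing carbon at carbon path, 8.9 kcal/mol, is higher than that on the methyl-bearing carbon at sulfur path, 7.6 kcal/mol. As for the size of that gap, the blind forecast of 2.5 kcal/mol for the gap by which the methyl-bearing carbon at sulfur path would lie below the other, both barriers taken in electronic energy above the separated molecules at ωB97M-V/def2-TZVP//B3LYP-D3(BJ)/def2-SVP in the gas phase, came out 1.2 kcal/mol too large, which counts as a hit.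

We look now at the saddle points, taking the path with C4 on C7 as our start. Its optimised structure has 2.22 Å for C4-C7 and 2.92 Å for S2-C9 at the transition state of the methyl-bearing carbon at carbon path. Turning to the path with C4 on C9, we find 2.19 Å for C4-C9 and 2.75 Å for S2-C7 at the transition state of the methyl-bearing carbon at sulfur path.

We can now put the two barriers side by side. The barrier in electronic energy above the separated molecules at ωB97M-V/def2-TZVP//B3LYP-D3(BJ)/def2-SVP in the gas phase of the methyl-bearing carbon at sulfur path lies 1.3 kcal/mol below that of the methyl-bearing carbon at carbon path. At ωB97M-V/def2-TZVP, the methyl-bearing carbon at sulfur path is favoured over the methyl-bearing carbon at carbon path, of the paths computed.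

How do the two saddle points compare in their bonding? The bond orders are of Wiberg's kind, in the IAO basis, at B3LYP-D3(BJ)/def2-SVP. We begin with how far the forming bonds have come: the mean share of their change in bond order that the two forming bonds have made at the transition state of the methyl-bearing carbon at carbon path, 25%, and that at the transition state of the methyl-bearing carbon at sulfur path, 30%, are about the same. Next we ask how evenly the two bonds travel, and the calculation has the synchronicity at the transition state of the methyl-bearing carbon at sulfur path, 0.96, is larger than that at the transition state of the methyl-bearing carbon at carbon path, 0.80. Along the reaction coordinate, the transition state is early in both paths.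

And the products we drew at the start? For them, the reaction energy in electronic energy between the separate, relaxed molecules of the two sides at ωB97M-V/def2-TZVP//B3LYP-D3(BJ)/def2-SVP in the gas phase on the methyl-bearing carbon at carbon path, -56.3 kcal/mol, and that on the methyl-bearing carbon at sulfur path, -55.8 kcal/mol, are about the same.

One more thing belongs on the board. Of the two levels tried, each names a different path. We add the barriers from the geometry optimisations: the barrier in electronic energy above the separated molecules at B3LYP-D3(BJ)/def2-SVP in the gas phase on the methyl-bearing carbon at sulfur path, 3.3 kcal/mol, is higher than that on the methyl-bearing carbon at carbon path, 2.0 kcal/mol.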